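`c1ccc([N-:3][N+:8]#[CH:5])cc1.CCC[C:7]#[N:1]`

What happens to this ring closure when the hydrogen on C5 is swapped for chlorine?

Let us begin with the bonds at stake in `c1ccc([N-:3][N+:8]#[CH:5])cc1.CCC[C:7]#[N:1]>>CCC[c:7]1[n:3](-c2ccccc2)[n:8][cH:5][n:1]1`. C5-N1 forms and N3-C7 forms, two new bonds, and no bond has to break. In `c1ccc([N-:3][N+:8]#[CH:5])cc1` the chain C5, N8, N3 is drawn with a triple bond from C5 to N8, a positive charge on N8, a negative charge on N3 and a phenyl ring on N3. In `CCC[C:7]#[N:1]` the triple bond joins C7 and N1, and C7 carries the propyl chain. Closing the two new bonds links these five atoms into the ring of `CCCc1ncnn1-c1ccccc1`.

Now the change. The chloro member starts from `Cl[C:5]#[N+:8][N-:3]c1ccccc1` and ends at `CCC[c:7]1[n:1][c:5](Cl)[n:8][n:3]1-c1ccccc1`, and its other partner is again `CCCC#N`. The group that varies sits directly on C5, an atom that gains a bond in this step. N3, the other atom of that partner to gain a bond, lies two bonds away from it through N8.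

Two things are open. Does the barrier move at all, and in which direction? And what does each transition state look like at C5-N1, at N3-C7 and in the charges of the reacting atoms?

The setting, unless another is named: electronic energy, ωB97M-V/def2-TZVP//B3LYP-D3(BJ)/def2-SVP, the gas phase, with a barrier measured from the separated molecules. On the barrier, going from the hydrogen member to the chloro member lowers the barrier in electronic energy above the separated molecules at ωB97M-V/def2-TZVP//B3LYP-D3(BJ)/def2-SVP in the gas phase by 1.4 kcal/mol, from 8.3 kcal/mol to 6.9 kcal/mol.

Now to the transition state of each member. The bond orders are of Wiberg's kind, in the IAO basis and the charges are IAO charges, at B3LYP-D3(BJ)/def2-SVP. As for the position along the path, the transition state is early in both members. C5 bears the new group, so C5-N1 is the bond to ask about next, and then N3-C7: how far has each come in the two members? The two members are about the same in the share of its change in bond order that C5-N1 has made, the share of its change in bond order that N3-C7 has made, the charge on N1 and the charge on C7, all at the transition state.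

That leaves the two atoms at the ends of the varied partner. At C5 itself, the charge on C5 at the transition state of the hydrogen member, -0.04 e, is more negative than that at the transition state of the chloro member, 0.02 e. At N3, the atom that bonds to C7, the charge on N3 at the transition state of the chloro member, -0.23 e, is more positive than that at the transition state of the hydrogen member, -0.26 e.

Where does the step end? Both products carry a five-membered ring, with the varied group still on C5. The reaction energy in electronic energy between the separate, relaxed molecules of the two sides at ωB97M-V/def2-TZVP//B3LYP-D3(BJ)/def2-SVP in the gas phase for the hydrogen member, -80.8 kcal/mol, is higher than that for the chloro member, -87.0 kcal/mol. Finally, with the method of the geometries, the barrier in electronic energy above the separated molecules at B3LYP-D3(BJ)/def2-SVP in the gas phase for the chloro member, 3.4 kcal/mol, is lower than that for the hydrogen member, 5.3 kcal/mol.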